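Which bonds have to be made and broken in `[CH:8]#[N+:4][NH-:9].Brc1ccc([C:6]#[CH:7])cc1>>Brc1ccc(-[c:6]2[nH:9][n:4][cH:8][cH:7]2)cc1`? Two have to be made: C8-C7 and N9-C6. The drawing marks none as broken outright. C8 is the carbon end of the three-atom chain C8, N4, N9; N9 carries a hydrogen and a formal negative charge, and N4 carries a formal positive charge. On the other partner, C7 is the terminal alkyne carbon with its hydrogen, and C6 is the alkyne carbon joined to the ring that bears the bromine. C8 meets C7 and N9 meets C6, so a ring of five atoms closes in the product, made up of C6, N9, N4, C8 and C7. The triple bonds C8-N4 and C7-C6 both end up as bonds of that ring.

The step drawn here, read from left to right, is a 1,3-dipolar cycloaddition of a nitrile imine to an alkyne.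

A sceptic asks, ahead of any energy, where the structures came from. The saddle point and the minima on both sides were optimised at B3LYP-D3(BJ)/def2-SVP, and each other level named here is a single point on those geometries. How high is the barrier at the level of the geometry? How high is it at each of the other two levels, and how large is the gap between them? Does the energy of the whole step differ from level to level as well?

The level is B3LYP-D3(BJ)/def2-SVP in the gas phase, the energies are given in electronic energy and a barrier is counted from the separated molecules, unless something else is named.

The question of height starts at home: the calculation finds a barrier that comes to 5.3 kcal/mol above the separated molecules, in electronic energy at B3LYP-D3(BJ)/def2-SVP in the gas phase. What does a single point on those structures bring? The first of them brings a barrier that comes to 6.5 kcal/mol above the separated molecules, in electronic energy at M06-2X/6-31G(d)//B3LYP-D3(BJ)/def2-SVP in the gas phase. The second single point yields a barrier that comes to 8.6 kcal/mol above the separated molecules, in electronic energy at ωB97M-V/def2-TZVP//B3LYP-D3(BJ)/def2-SVP in the gas phase.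

That leaves the balance of the whole step, from the separated reactants to the separated product. Here the calculation arrives at a -110.3 kcal/mol reaction energy between the separate, relaxed molecules of the two sides, in electronic energy at B3LYP-D3(BJ)/def2-SVP in the gas phase. The first single point puts the step at a -116.3 kcal/mol reaction energy between the separate, relaxed molecules of the two sides, in electronic energy at M06-2X/6-31G(d)//B3LYP-D3(BJ)/def2-SVP in the gas phase. The second puts it at a -111.3 kcal/mol reaction energy between the separate, relaxed molecules of the two sides, in electronic energy at ωB97M-V/def2-TZVP//B3LYP-D3(BJ)/def2-SVP in the gas phase.

One thing remains to be pinned down: by how much does the barrier from each single point differ from the one at the level of the geometry? For the first of them, going from B3LYP-D3(BJ)/def2-SVP to M06-2X/6-31G(d)//B3LYP-D3(BJ)/def2-SVP, in electronic energy in the gas phase, raises the barrier, counted from the separated molecules, by 1.2 kcal/mol. For the second, going from B3LYP-D3(BJ)/def2-SVP to ωB97M-V/def2-TZVP//B3LYP-D3(BJ)/def2-SVP, in electronic energy in the gas phase, raises the barrier, counted from the separated molecules, by 3.3 kcal/mol.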